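Let us put the two reactants on the board, `O[CH:1]=[O:5]` and `C/[CH:4]=[C:9](/C)N`, with the product `C[CH:4]1[CH:1](O)[O:5][C:9]1(C)N` beside them. The forecaster reasoned that the amino group on C9 would push electron density to C4. It expected C4 to be the nucleophilic end, reaching for C1. The forecaster pictured negative charge gathering on O5, and it pictured C9 as a cationic centre that the amino group would stabilise. From that it expected C4-C1 to be the shorter of the two new contacts at the saddle point and C9-O5 the longer one.

On the height of the barrier the forecaster argued in two directions. A good nucleophile and a stabilised positive charge at C9 should bring the barrier below that of a plain alkene with a carbonyl group. The small ring and the hydroxyl group on C1 should keep it up, in the forecaster's view. The forecaster thought that the product would gain nearly nothing in energy over the reactants. For that reason it expected a transition state that is neither early nor late, a central one.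

What we can read off the drawings ourselves is plain. C4-C1 forms and C9-O5 forms. C9-C4 drops to a single bond, and C1-O5 drops to a single bond. The product holds a ring of four atoms, three carbons and one oxygen, and the product side is one molecule.

Bond orders (Wiberg, IAO basis) and IAO charges are ours, at B3LYP-D3(BJ)/def2-SVP on the geometries of the RGD1 data set. The saddle point and the energies are that set's own: electronic energies at B3LYP-D3/TZVP in the gas phase, each side as the set optimised it, each molecule on its own. The set assigned the saddle point to this reaction with a trained classifier, and it reports no path followed from it at a DFT level.

We turn to the geometry, beginning with the carbon-carbon contact. The optimised saddle point has C4-C1 measuring 1.66 Å at the transition state. The forecast of 2.02 Å for C4-C1 is 0.36 Å longer than the calculated value. The carbon-oxygen contact comes next on our board, and here we find C9-O5 measuring 2.30 Å. For this second distance, the forecast of 2.40 Å for C9-O5 is 0.10 Å longer than the calculated value and counts as a hit.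

Lengths are one measure, and bond orders are another. The bond order of C4-C1 at the transition state, 0.76, is larger than that of C9-O5, 0.17. The other two bonds of the four-atom ring appear as C9-C4 with a bond order of 1.06 at the transition state and C1-O5 with a bond order of 1.23. Counted as shares of the whole change, C4-C1 has made 81% of its change in bond order, and C9-O5 has made 20% of its change in bond order. That gives us a figure for the pair: the two forming bonds have made 50% of their change in bond order on average. On the place of the saddle point between the two sides, the blind forecast that the transition state would be central holds: the transition state is central.

Now the energies, and we write the reaction energy on the board before the others. The two sides differ by a reaction energy that comes to 2.3 kcal/mol. For the back reaction, the opening of the ring, the data set has a reverse barrier of 24.9 kcal/mol above the product. In the forward direction the calculation gives a barrier of 27.2 kcal/mol above the separate reactants. As to this height, the blind forecast of 28.0 kcal/mol for the barrier lies 0.8 kcal/mol over the calculated value and counts as a hit.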